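`C1CC1[N+:8](=[CH2:9])[O-:7].COC[C:1]#[CH:6]>>COC[C:1]1=[CH:6][CH2:9][N:8](C2CC2)[O:7]1`

`COC(=O)C[N+:8](=[CH2:9])[O-:7].COC[C:1]#[CH:6]>>COC[C:1]1=[CH:6][CH2:9][N:8](CC(=O)OC)[O:7]1`

As drawn, from left to right, either reaction is a 1,3-dipolar cycloaddition of a nitrone to an alkyne.

The two drawings differ in the group on N8 and nowhere else: the cyclopropyl member carries a three-membered carbon ring there, joined through one ring carbon, and the (methoxycarbonyl)methyl member carries a methylene that bears a methyl ester. In each member the nitrone is built on the three atoms O7, N8 and C9: O7 has the formal negative charge, N8 the formal positive charge, and C9 is a methylene end doubly bonded to N8. The partner in both is the same terminal alkyne, the methyl ether of propargyl alcohol, with C6 as the terminal carbon bearing hydrogen and C1 bearing the methoxymethyl group. The drawing has two new bonds, C9-C6 and O7-C1, and marks none as breaking. C9-N8 drops to a single bond, and C6-C1 drops to a double bond. The varied group stands on N8, which receives neither new bond and is directly bonded to both C9 and O7, the nitrone atoms that do. Each product is a neutral five-membered ring of O7, N8, C9, C6 and C1, with the methoxymethyl group on C1 and the varied group on N8.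

A barrier means, for both members, the height above the separated molecules; two barriers that lie 1.0 kcal/mol or less apart count as too close to call; electronic energy and the gas phase apply to every barrier here; one set of geometries, from B3LYP-D3(BJ)/def2-SVP, serves both levels.

At M06-2X/def2-TZVP the barrier is 12.7 kcal/mol for the cyclopropyl member and 9.3 kcal/mol for the (methoxycarbonyl)methyl member, a gap of 3.4 kcal/mol with the (methoxycarbonyl)methyl member as the lower.

The cyclopropyl member's barrier stands at 11.6 kcal/mol and the (methoxycarbonyl)methyl member's at 8.5 kcal/mol at ωB97M-V/def2-TZVP; the gap is 3.1 kcal/mol, and the lower barrier is the (methoxycarbonyl)methyl member's.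

The change from M06-2X/def2-TZVP to ωB97M-V/def2-TZVP moves the cyclopropyl member's barrier by -1.1 kcal/mol and the (methoxycarbonyl)methyl member's by -0.8 kcal/mol; taken as the (methoxycarbonyl)methyl member's barrier less the cyclopropyl member's, the gap is -3.4 kcal/mol at M06-2X/def2-TZVP and -3.1 kcal/mol at ωB97M-V/def2-TZVP, a move of 0.3 kcal/mol.

Among 292 counted pairs that 296 reactions of the class form, the median size of a barrier's move is 1.2 kcal/mol, that of a gap's move 0.2 kcal/mol; 0.3 kcal/mol or less is the move of eight gaps in ten; 196 of the pairs have a gap that is called at M06-2X/def2-TZVP: at ωB97M-V/def2-TZVP the order is kept in 182 of these, turned round in none and too close to call in 14; this pair is among those counted.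

For a further pair of this class, the gap at ωB97M-V/def2-TZVP is estimated as the gap at M06-2X/def2-TZVP, plus or minus 0.3 kcal/mol in eight cases of ten; a barrier by itself moves by 1.2 kcal/mol in the median, at least twice as far as a gap (0.2 kcal/mol); what is counted is what the change of level does to a pair's gap, not the error of either level.

For this pair the gap's move is 0.3 kcal/mol: within the 0.3 kcal/mol that covers eight cases of ten; and the order stands: the lower barrier is the (methoxycarbonyl)methyl member's at M06-2X/def2-TZVP and at ωB97M-V/def2-TZVP.

How often such an estimate holds was counted on some computed cases of the class; for further cases it may hold less often.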